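Seeing `O=[N+]([O-])c1ccc([C@@:1]2(C(F)(F)F)[CH2:4][C:5](=O)[O:2]2)cc1>>O=[C:5]=[CH2:4].O=[N+]([O-])c1ccc([C:1](C(F)(F)F)=[O:2])cc1`, the forecaster thought of a lactone ring coming apart into two unsaturated fragments, ketene and a trifluoromethyl aryl ketone.

As drawn, from left to right, this step is a [2+2] cycloreversion of a beta-lactone to a ketene and a carbonyl compound.

Before any number, read the drawing. The lactone ring has four atoms. C1 is the ring carbon that carries both the nitrophenyl group and the trifluoromethyl group. The nitro group stands on the aryl ring opposite the point where that ring joins C1. C4 is the ring methylene, C5 is the carbonyl carbon of the lactone, and O2 is the ring oxygen that links C5 back to C1. Two bonds break: C4-C1 and O2-C5. C4-C5 rises to a double bond in the ketene `[CH2:4]=[C:5]=O`, and C1-O2 rises to a double bond in the ketone `[O:2]=[C:1](c1ccc([N+](=O)[O-])cc1)C(F)(F)F`. The ketene carries away C4, C5 and the lactone's carbonyl oxygen. The ketone keeps C1, O2, the aryl ring and the trifluoromethyl group. The step starts from one molecule and ends with two.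

From these structures the forecaster reasoned that the trifluoromethyl and nitro groups would work against the new ketone by pulling density away from the carbonyl at C1. It judged that opening the small ring should pay back part of that cost, and that trading two single bonds for two pi bonds would add to it. The forecaster inferred a figure for the barrier from those three items. For C4-C1 the forecaster expected an easy stretch, with the aryl ring spreading out what develops at C1 and the adjacent carbonyl steadying the methylene end. It reasoned that O2-C5 would stay nearer its ester length. The forecaster pictured the whole transition state as sitting midway between the reactant and the separated products.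

In the calculation, the path has a single stage. Take the bond to the quaternary carbon. The lactone has C4-C1 measuring 1.55 Å at the reactant end of the path, and the optimised saddle point has C4-C1 measuring 2.12 Å at the transition state. The forecast of 2.20 Å for C4-C1 was 0.08 Å too long, which counts as a hit.

The ring oxygen comes next. Its bond to the carbonyl carbon appears as O2-C5 measuring 1.38 Å at the reactant end of the path, and the same bond at the saddle point appears as O2-C5 measuring 1.92 Å at the transition state. The forecast of 1.78 Å for O2-C5 was 0.14 Å too short, which counts as a hit.

How far have the bonds come by that point? The charges are IAO charges and the bond orders are of Wiberg's kind, in the IAO basis, at B3LYP-D3(BJ)/def2-SVP. The two breaking bonds show a bond order of 0.40 for C4-C1 at the transition state and a bond order of 0.33 for O2-C5. The other two ring bonds show a bond order of 1.33 for C4-C5 and a bond order of 1.35 for C1-O2. Put as progress, C4-C1 stands at 60% of its change in bond order, and O2-C5 stands at 67% of its change in bond order. On average the two breaking bonds stand at 63% of their change in bond order. The blind forecast that the transition state would be central does not hold: the transition state is late.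

What remains is the height of the climb. Barriers are counted from the minimum at the reactant end of the path; unless something else is named they are given in free energy (harmonic, 1 atm), in the gas phase, at ωB97M-V/def2-TZVP//B3LYP-D3(BJ)/def2-SVP. The step as drawn carries a 21.4 kcal/mol reaction energy in free energy (harmonic, 1 atm) between the minima at the two ends of the path at ωB97M-V/def2-TZVP//B3LYP-D3(BJ)/def2-SVP in the gas phase. The barrier in free energy (harmonic, 1 atm) above the minimum at the reactant end of the path in the gas phase, always with the saddle point and the minima on both sides as optimised at B3LYP-D3(BJ)/def2-SVP, comes to 49.8 kcal/mol at B3LYP-D3(BJ)/def2-SVP, 55.9 kcal/mol at PBE0-D3(BJ)/def2-SVP, 55.8 kcal/mol at ωB97X-D/6-311+G(d,p), 55.9 kcal/mol at ωB97X-D/def2-TZVP and 54.3 kcal/mol at ωB97M-V/def2-TZVP. The blind forecast of 48.0 kcal/mol for the barrier in free energy (harmonic, 1 atm) above the minimum at the reactant end of the path at ωB97M-V/def2-TZVP//B3LYP-D3(BJ)/def2-SVP in the gas phase was 6.3 kcal/mol too low.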